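Problem as set: take the rearrangement `C[C:4](=O)[CH2:1][N:6]=[O:9]>>C[C:4](=O)[O:9][N:6]=[CH2:1]`, in which the reactant `CC(=O)CN=O` gives the single product `C=NOC(C)=O`. How high is the barrier, and where does the saddle point sit between the two sides? The convention for the answer: unless something else is named, an energy here is an electronic energy at B3LYP-D3/TZVP in the gas phase, and a barrier is counted from the reactant as the data set optimised it on its own. Bond orders and charges are ours, at B3LYP-D3(BJ)/def2-SVP on the geometries of the RGD1 data set; the energies are that set's own, at B3LYP-D3/TZVP; the set assigned the saddle point to this reaction with a trained classifier, and it reports no path followed from it at a DFT level.

Solution, beginning with the drawings. In the reactant the acetyl carbon C4 is bonded to the methylene carbon C1, and C1 carries the nitroso group made of N6 and O9. In the product C4 is bonded to O9, and C1 is a terminal methylene group doubly bonded to N6. So C1-C4 breaks and C4-O9 forms. C1-N6 rises to a double bond, and N6-O9 drops to a single bond. The four reacting atoms C1, C4, O9 and N6 make a ring of four atoms at the transition state, and the acetyl group changes its partner from carbon to oxygen.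

What would one guess from the structures alone? The forecaster reasoned that the carbonyl group on the migrating carbon would let the acyl group be handed over without the orbital-symmetry penalty of an alkyl shift. It reasoned that the nitroso oxygen is nucleophilic and close by, so that the new bond could begin forming while the old one was only partly stretched. The forecaster thought that C1 would be stabilised by the double-bond character it picks up toward N6. It also judged the nitroso reactant to be a high-energy species, so that the product should lie below it and the barrier should be helped by that. Against this, the forecaster argued that the four-membered ring costs energy and that the methyl group gives no help. For the geometry, the breaking bond was expected to be the longer of the two and the forming bond somewhat shorter.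

Now the energies. For the climb the calculation gives a barrier of 44.5 kcal/mol in electronic energy at B3LYP-D3/TZVP in the gas phase (above the reactant as the data set optimised it on its own). On the height: the blind forecast of 33.0 kcal/mol for the barrier in electronic energy at B3LYP-D3/TZVP in the gas phase (above the reactant as the data set optimised it on its own) came out 11.5 kcal/mol too low. Between the two sides the calculation gives a reaction energy in electronic energy at B3LYP-D3/TZVP in the gas phase (between the molecules of the two sides, each as the data set optimised it on its own) that comes to -21.7 kcal/mol. For the way back that leaves a 66.1 kcal/mol reverse barrier in electronic energy at B3LYP-D3/TZVP in the gas phase (above the product as the data set optimised it on its own).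

Next, the geometry of the four-membered ring. The calculation gives 1.99 Å for C4-O9 and 2.13 Å for C1-C4 at the transition state. On the forming bond: the forecast of 1.95 Å for C4-O9 came out 0.04 Å too short, which counts as a hit. On the breaking bond: the forecast of 2.05 Å for C1-C4 came out 0.08 Å too short, which counts as a hit.

Last question: how far has each bond changed at the saddle point? A note on definitions: bond orders are Wiberg bond orders in the IAO basis and charges are IAO charges, at B3LYP-D3(BJ)/def2-SVP on the data set's geometries. The calculation gives a bond order of 0.37 for C4-O9 at the transition state and a bond order of 0.37 for C1-C4. Expressed as shares of each bond's own change: C4-O9 stands at 34% of its change in bond order, and C1-C4 stands at 60% of its change in bond order. Comparing the two: at the transition state, C4-O9 is less advanced than C1-C4. The two bonds of the nitroso side show a bond order of 1.41 for C1-N6 at the transition state and a bond order of 1.48 for N6-O9. The migrating carbon carries a charge of 0.43 e on C4, and its two partners carry a charge of -0.31 e on C1 and a charge of -0.31 e on O9. For the position of the saddle point, the average is what I want to remember: the two forming and breaking bonds have made 47% of their change in bond order on average, and the saddle point is central.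

Answer: a barrier of 44.5 kcal/mol in electronic energy at B3LYP-D3/TZVP in the gas phase (above the reactant as the data set optimised it on its own); a central transition state.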